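Look at the two drawn molecules before anything else: partner A is `Cl[C:7]#[N+:5][N-:3]c1ccccc1`, which bears N3, N5 and C7, and partner B is `[CH2:4]=[CH:6]OC`, which bears C4 and C6. In partner A a chlorine atom sits on C7, a phenyl ring sits on N3, and N5 lies between the two with a formal positive charge while N3 carries the formal negative one. In partner B the methoxy group stands on C6, and C4 is a plain methylene end. What has to happen? C7-C6 forms and N3-C4 forms, so a ring closes, and the product `CO[C@@H]1CN(c2ccccc2)N=C1Cl` shows it with the chlorine and the methoxy group on neighbouring carbons.

What would you say from the structures alone? The forecaster reasoned that the methoxy-bearing carbon would carry the greater share of the alkene's highest occupied orbital (a mistake, since in this enol ether the greater share lies on the methylene carbon, C4) and would attack the carbon end of the dipole. From that mistaken premise it reasoned that this carbon-carbon contact should have the strongest orbital interaction and should therefore be short at the saddle point. The forecaster thought the nitrogen end, encumbered by its phenyl ring, should be the weaker electrophile, so that its bond to the methylene carbon should still be long. By fractional change of bond order the carbon-carbon bond was expected to be further along. The forecaster argued that the methoxy group would lift the alkene's occupied orbital, so that the climb from the complex should be easy.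

Now the geometry. In the optimised saddle point the reacting atoms form a ring of five atoms, with 2.33 Å for C7-C6 and 2.44 Å for N3-C4 at the transition state. On the carbon-carbon distance, the forecast of 2.12 Å for C7-C6 is 0.21 Å shorter than the calculated value. The forecast of 2.60 Å for N3-C4 is 0.16 Å longer than the calculated value.

How far has each bond come? A word on definitions: bond orders are Wiberg bond orders in the IAO basis and charges are IAO charges, at B3LYP-D3(BJ)/def2-SVP. By that count, C7-C6 has covered 24% of the way to its product bond order at the transition state, and N3-C4 has covered 20% of the way to its product bond order. As to which of them has gone further, the blind forecast that C7-C6 would be further along than N3-C4 at the transition state stays open: the calculation does not settle it. Where between the two ends does this point lie? This is an early transition state.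

Which partner gives electrons? At the saddle point partner B has given up 0.07 e of charge at the transition state.

Only now the height. The convention: energies are given in electronic energy at ωB97M-V/def2-TZVP//B3LYP-D3(BJ)/def2-SVP in the gas phase, unless something else is named, and a barrier is counted from the complex of the two partners. The calculation finds an 11.5 kcal/mol barrier in electronic energy above the complex of the two partners at ωB97M-V/def2-TZVP//B3LYP-D3(BJ)/def2-SVP in the gas phase. For the climb, the blind forecast of 9.0 kcal/mol for the barrier in electronic energy above the complex of the two partners at ωB97M-V/def2-TZVP//B3LYP-D3(BJ)/def2-SVP in the gas phase lies 2.5 kcal/mol under the calculated value. And where does the step end? The ring closure comes with a reaction energy in electronic energy between the minima at the two ends of the path at ωB97M-V/def2-TZVP//B3LYP-D3(BJ)/def2-SVP in the gas phase that comes to -65.9 kcal/mol.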